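`C1CC1[C@H:6]1[CH:1]=[N:8][CH2:4]1`

As drawn, one carbon substituent sits on the reacting atoms, a cyclopropyl group on C6, in the reaction `C1CC1[C@H:6]1[CH:1]=[N:8][CH2:4]1>>C1CC1/[CH:6]=[CH:1]\[N:8]=[CH2:4]`. The remaining positions carry hydrogen alone: C6 holds one hydrogen beside the cyclopropyl group, C1 holds one, C4 holds two, and N8 holds none. As drawn, from left to right, this step is a four-electron ring opening of a 1-azetine.

The reactant `[CH:1]1=[N:8][CH2:4][C@H:6]1C1CC1` is a four-membered ring of three carbons and one nitrogen, closed through C6, C1, N8 and C4 in that order, with a single double bond in it, between C1 and N8. C6 is the stereocentre of this molecule. The product `[CH2:4]=[N:8]/[CH:1]=[CH:6]\C1CC1` is an open chain of those four atoms, with the cyclopropyl group on C6 at one end and a methylene end at C4.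

Between these two structures one bond breaks and none forms anew: C6-C4 breaks, and the ring opens there. The other three bonds of the ring stay in place and change their order. C6-C1 rises to a double bond. N8-C4 rises to a double bond. C1-N8 drops to a single bond. Read along the chain, the product has a double bond from C6 to C1, a single bond from C1 to N8, and a double bond from N8 to C4. C6 and C4, bonded to each other in the reactant, stand at the two ends of that chain.

No hydrogen moves: each carbon of the chain holds in the product the hydrogens it held in the reactant. The stereocentre at C6 is gone in the product, where C6 is a doubly bonded carbon with its hydrogen and the cyclopropyl group. The new double bond C6-C1 is drawn with the cyclopropyl group and N8 on the same side. The cyclopropyl group passes through the step as drawn: none of its bonds stands among those that change, and its three-membered ring is present on both sides. N8 remains the one nitrogen of the skeleton, now linking C1 and C4 as a member of the chain.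

These drawings mark the two ends of the path. What they leave open is how far each of these bonds has come at the saddle point.

Energies are electronic, at B3LYP-D3(BJ)/def2-SVP in the gas phase, counted from the minimum at the reactant end of the path; how far a bond has come means the share made of its change in Wiberg bond order between the path's two ends. The barrier comes to 37.1 kcal/mol, the reaction energy to -7.5 kcal/mol. The saddle point in numbers: C6-C4 2.15 Å (bond order 0.57). At the saddle point the breaking bond has come 44% of its way; its class, 284 steps computed alike, has a median of 46%, with eight of ten from 44% to 50%: this step lies at the lower edge of that span, within a point of its end. Halved at the median of their reaction energies, -6.2 kcal/mol, these steps show a median of 45% at the saddle points of the more downhill half and of 47% in the other half: in this class the bonds have come less far at the saddle points of the more downhill steps; this step is of the more downhill half. Three classes, computed alike and ordered by their median reaction energies, each with that median and, behind it, the median of how far the bonds have come at its saddle points: 196 steps of the kind a retro-Diels-Alder loss of dinitrogen from the bicyclic adduct of an azine and an alkene: -35.2 kcal/mol, 39%; 165 steps of the kind a hetero-Diels-Alder reaction of a heterodiene with an alkene: -29.0 kcal/mol, 35%; this step's own class, 284 steps: -6.2 kcal/mol, 46%. Within 4 points of the median of this step's class: there lie eight of ten or more of its steps, and so much a next step of the class has to allow for; less far the more downhill that next step is.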